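Question: for the rearrangement `CCOC(=O)/[CH:7]=[CH:5]/[CH2:3][O:2][C:4]#[N:1]>>CCOC(=O)[C@H:7]([CH:5]=[CH2:3])[N:1]=[C:4]=[O:2]`, follow the bonds along the reaction path and say where the transition state lies, what its barrier is, and in which order the bonds change.

The reacting atoms form a ring of six at the transition state: N1, C4, O2, C3, C5 and C7, with the ester carbonyl group s-cis to the reacting double bond C5-C7. In the reactant `CCOC(=O)/[CH:7]=[CH:5]/[CH2:3][O:2][C:4]#[N:1]` this chain is open. C3 is a methylene carbon that carries O2. O2 carries C4, and C4 is triply bonded to the terminal N1. On the other side of C3 stands the double bond C5-C7, and C7 bears the ethyl ester group. In the product `CCOC(=O)[C@H:7]([CH:5]=[CH2:3])[N:1]=[C:4]=[O:2]` the nitrogen sits on C7, which is now a stereocentre, and C3 has become a terminal methylene end.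

Reading the two drawings against each other gives the list of changes. N1-C7 forms. O2-C3 breaks. C3-C5 rises to a double bond, while C5-C7 drops to a single bond. C4-O2 rises to a double bond. The triple bond N1-C4 is drawn as a double bond in the product. One bond forms and one bond breaks; the other four shift their order around the ring.

Three things are open. Where on the path does the transition state lie? How high is it? Which of the two bonds, the one that forms or the one that breaks, changes first?

Two conventions are needed for what comes next: bond orders are Wiberg bond orders in the IAO basis, and what follows is electronic energy at B3LYP-D3(BJ)/def2-SVP in the gas phase wherever nothing else is named, with each barrier counted from the minimum at the reactant end of the path.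

The point to look at on the way up is the top of the profile, and there the two ends of the ring are of interest, the nitrogen facing C7 and the oxygen on C3. In the calculation, 30% into the stretch of the path in which the bonds change, the electronic energy at B3LYP-D3(BJ)/def2-SVP in the gas phase stands at 15.4 kcal/mol above the minimum at the reactant end of the path; N1-C7 is 2.41 Å long (bond order 0.18), O2-C3 is 2.03 Å long (0.35). This point is the saddle point itself, for which the computed profile has a barrier of 15.4 kcal/mol in electronic energy above the minimum at the reactant end of the path at B3LYP-D3(BJ)/def2-SVP in the gas phase. A single-point energy on the same geometries yields a barrier of 20.5 kcal/mol in electronic energy above the minimum at the reactant end of the path at ωB97M-V/def2-TZVP//B3LYP-D3(BJ)/def2-SVP in the gas phase.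

Beyond the top, what is left to look at is the same pair of contacts on the product side: how close has the nitrogen come to C7, and what remains between the oxygen and C3? On that side of the profile, 74% into the stretch of the path in which the bonds change, the electronic energy at B3LYP-D3(BJ)/def2-SVP in the gas phase stands at 3.8 kcal/mol below the minimum at the reactant end of the path; N1-C7 is 1.71 Å long (bond order 0.73), O2-C3 is 2.58 Å long (0.03).

The remaining question is the sequence of the two bonds, and the computed bond orders settle it: along the path N1-C7 lags behind O2-C3.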